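A: On the left of `O=Cc1cccc([C:10]2=[CH:6][C:5](=[O:3])[C:8](=[O:2])[O:1]2)c1>>O=Cc1cccc([C:10]([CH:6]=[C:5]=[O:3])=[O:1])c1.[C-:8]#[O+:2]`, C10 carries a benzene ring with a formyl group at the meta position, and C6 next to it carries a single hydrogen. C5 and C8 are neighbouring carbonyl carbons, with O3 on C5 and O2 on C8, and O1 links C8 back to C10.

B: How many atoms are in that ring, and what kind of ring is it?

A: Five: O1, C8, C5, C6 and C10. C6 and C10 share the one ring double bond, and O1 is the ester oxygen of the C8 carbonyl, so the ring is a cyclic ester that also holds a ketone at C5.

B: What stands on the right-hand side?

A: Two molecules. One is carbon monoxide, made of C8 and O2. The other keeps the benzene ring and its formyl group; there C10 is a ketone carbon bearing O1, joined through C6 to C5, and C5 carries O3 as the end of a ketene unit.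

B: Which bonds have to go?

A: The two that hold C8 in the ring, O1-C8 and C8-C5. These are the only bonds that break, and no new bond appears between atoms that were apart.

B: And the rest of the ring?

A: O1-C10 rises to a double bond, and C5-C6 rises to a double bond. C6-C10 drops to a single bond.

B: Does the formyl group take part?

A: Its atoms carry no labels, and its bonds are drawn alike on both sides of the arrow.

B: No structure was relaxed in a solvent: each number there rests on single points at the gas-phase geometries and is set against the gas phase; energies are electronic, at B3LYP-D3(BJ)/def2-SVP, the barrier counted from the minimum at the reactant end of the path; 0.5 kcal/mol or less counts as about the same.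

A: For the loss of carbon monoxide from this ring, the calculation finds a barrier of 27.5 kcal/mol in the gas phase.

B: The conductor-like model raises the barrier by 3.6 kcal/mol in acetonitrile and raises it by 1.9 kcal/mol in toluene.

A: SMD raises the barrier by 4.9 kcal/mol in acetonitrile and raises it by 3.0 kcal/mol in toluene.

B: The two continuum models part most for acetonitrile: SMD gives a barrier 1.3 kcal/mol higher than the conductor-like model.

A: By charge is meant the IAO charge.

B: The labelled atoms are the ring atoms O1, C5, C6, C8 and C10 with the carbonyl oxygens O2 and O3, and at them O1-C8 and C8-C5 break, O1-C10 and C5-C6 rise to double bonds, C6-C10 drops to a single bond, C8-O2 rises to a triple bond, and C5-O3 is drawn double on both sides.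

A: At the transition state the labelled atoms bear about as much charge, signs aside, as at the reactant end of the path.

B: In every 100 steps computed alike whose labelled atoms bear about as much charge, signs aside, at the transition state, acetonitrile in the conductor-like model lowers the barrier in 51, raises it in 16 and leaves it about the same in 33: this step belongs to the 16 with the higher barrier; in SMD acetonitrile raises this step's barrier.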